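`C[C:3]1=[C:5](c2cc(F)cc(F)c2)[CH2:7][CH:10]=[CH:4][CH2:6]1`

The bonds H7-H6, H7-C7 and C6-H6 are the ones to be made and broken in `C[C:3]1=[C:5](c2cc(F)cc(F)c2)[CH2:7][CH:10]=[CH:4][CH2:6]1>>C[c:3]1[c:5](-c2cc(F)cc(F)c2)[cH:7][cH:10][cH:4][cH:6]1.[H][H]`. The step drawn here, read from left to right, is a loss of dihydrogen from a cyclohexa-1,4-diene to an arene. Of these, H7-H6 forms, and H7-C7 and C6-H6 break. The reactant is a six-membered carbon ring whose drawn double bonds are C5-C3 and C4-C10. Two methylene carbons join them: C7 links C5 to C10, and C6 links C3 to C4. C7 carries H7 and one other hydrogen, C6 carries H6 and one other hydrogen, and the two carbons stand opposite each other in the ring, three ring bonds apart in either direction. C3 bears a methyl group, C5 bears a phenyl ring with fluorine at both meta positions, and C10 and C4 bear one hydrogen each. H7 comes from C7 and H6 from C6, and the two join as a molecule of dihydrogen, the second product. The ring bonds C7-C5, C7-C10, C3-C6 and C6-C4, drawn single in the reactant, gain double-bond character, and C5-C3 and C4-C10, drawn double, give up double-bond character. What is new in the other product is the benzene ring, whose carbons C7 and C6 now bear one hydrogen each. Gas phase, electronic energies, barriers from the reactant at its lowest located minimum; the geometries come from B3LYP-D3(BJ)/def2-SVP. The barrier of this step: 45.2 kcal/mol at B3LYP-D3(BJ)/def2-SVP; 45.7 kcal/mol at B3LYP-D3(BJ)/def2-TZVP; the move, +0.5 kcal/mol. Among the 100 steps of its class computed alike the median move is +0.4 kcal/mol; between +0.2 kcal/mol and +0.6 kcal/mol lie eight of ten: this step lies inside that span. For a next step of this class computed alike, add the class's median to its barrier at B3LYP-D3(BJ)/def2-SVP and allow 0.2 kcal/mol either way for the barrier at B3LYP-D3(BJ)/def2-TZVP: the sum lay that near in eight of ten or more of the steps counted. Left as it stands, this step's 45.2 kcal/mol at B3LYP-D3(BJ)/def2-SVP lies 0.5 kcal/mol from its barrier at B3LYP-D3(BJ)/def2-TZVP; with the median added the sum reads 45.6 kcal/mol and misses by 0.1 kcal/mol: within the allowance. The 100 steps counted include this step.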